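`Brc1ccc(C(c2ccc(Br)cc2)[S@H+:8][SiH2-:3])cc1`

The bonds to be made and broken are Si3-H8, which forms, and S8-H8, which breaks, in `Brc1ccc(C(c2ccc(Br)cc2)[S@H+:8][SiH2-:3])cc1>>Brc1ccc(C(c2ccc(Br)cc2)[S:8][SiH3:3])cc1`. On the left, H8 stands on S8, which carries a positive formal charge. Si3 carries a negative formal charge, holds two hydrogens of its own and is joined to S8. S8 also bears the carbon with the two bromophenyl rings. On the right, both formal charges are gone, S8 has lost its hydrogen and Si3 holds three hydrogens. H8 has to pass from one end of the link between S8 and Si3 to the other.

The step drawn here, read from left to right, is a shift of a hydrogen from sulfur to silicon in the Lewis adduct of a silylene with a single thiol molecule, the second half of the insertion into the S-H bond, computed in the gas phase.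

How high is the saddle point between these two structures? An energy needs its terms stated, and one convention applies from here on: unless something else is named, an energy here is an electronic energy at ωB97M-V/def2-TZVP on geometries from B3LYP-D3(BJ)/def2-SVP in the gas phase and a barrier is counted from the reactant at its lowest located minimum. For this saddle point the calculation finds a 17.8 kcal/mol barrier at ωB97M-V/def2-TZVP//B3LYP-D3(BJ)/def2-SVP in the gas phase, in electronic energy, above the reactant at its lowest located minimum.

From which starting point is that number counted, and is there another? The path itself runs down to a minimum of the reactant, and that minimum is a starting point of its own. The same saddle point then carries a 17.9 kcal/mol barrier at ωB97M-V/def2-TZVP//B3LYP-D3(BJ)/def2-SVP in the gas phase, in electronic energy, above the minimum at the reactant end of the path.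

What becomes of the barrier when the structures stay as they are and the level of theory changes? On the geometries optimised at B3LYP-D3(BJ)/def2-SVP, the saddle point's and those of the minima on both sides, the barrier in electronic energy above the reactant at its lowest located minimum in the gas phase comes to 14.7 kcal/mol at B3LYP-D3(BJ)/def2-SVP, 16.5 kcal/mol at B3LYP/6-31G(d), 17.0 kcal/mol at B3LYP-D3(BJ)/6-31G(d), 15.6 kcal/mol at PBE0-D3(BJ)/def2-TZVP and 17.8 kcal/mol at ωB97M-V/def2-TZVP.

How far does each of these values stand from the value at the level of the geometries themselves? Each shift can be read on its own. From B3LYP-D3(BJ)/def2-SVP to B3LYP/6-31G(d)//B3LYP-D3(BJ)/def2-SVP the barrier, counted from the reactant at its lowest located minimum, rises by 1.8 kcal/mol; both barriers are in electronic energy in the gas phase. In the same way, from B3LYP-D3(BJ)/def2-SVP to B3LYP-D3(BJ)/6-31G(d)//B3LYP-D3(BJ)/def2-SVP the barrier, counted from the reactant at its lowest located minimum, rises by 2.3 kcal/mol; both barriers are in electronic energy in the gas phase. Likewise, from B3LYP-D3(BJ)/def2-SVP to PBE0-D3(BJ)/def2-TZVP//B3LYP-D3(BJ)/def2-SVP the barrier, counted from the reactant at its lowest located minimum, moves by 0.9 kcal/mol: the two values count as about the same; both barriers are in electronic energy in the gas phase.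

Where does the step lead? Its end is the neutral structure on the right, with the former H8 on Si3 and the link between silicon and sulfur still in place.

The step has a -45.3 kcal/mol reaction energy at B3LYP-D3(BJ)/def2-SVP in the gas phase, in electronic energy, between the minima at the two ends of the path.

The step shows a -46.7 kcal/mol reaction energy at ωB97M-V/def2-TZVP//B3LYP-D3(BJ)/def2-SVP in the gas phase, in electronic energy, between the minima at the two ends of the path.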